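The first thought on seeing this pair of structures goes to the silicon atom, which changes its neighbour: `C[SiH:2](C)[CH2:1][C:5](c1cccc(C#N)c1)=[O:6]>>C[SiH:2](C)[O:6][C:5](c1cccc(C#N)c1)=[CH2:1]`. As drawn, from left to right, this step is a 1,3-shift of a silyl group from carbon to oxygen.

On the left, Si2 carries two methyl groups and one hydrogen and is bonded to the methylene carbon C1. C1 is bonded in turn to the carbonyl carbon C5, and C5 also bears an aryl ring with a cyano group meta to the point of attachment. On the right, Si2 sits on O6, and C1 has become the methylene end of a double bond to C5. Si2-C1 breaks and Si2-O6 forms in this step. C5-O6 drops to a single bond and C1-C5 rises to a double bond.

The forecaster reasoned that no atom entered or left. The forecaster concluded that the shift had to run through a cyclic arrangement that held Si2 between C1 and O6. The forecaster pictured silicon as briefly pentacoordinate in character. The forecaster pictured C1 as carrying some carbanion-like charge and O6 as approaching as a donor to silicon.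

The forecaster reasoned that the preference of silicon for oxygen over carbon would put the product well below the reactant. A strong release of that kind should pull the transition state early. The forecaster argued that the tight geometry of the cyclic shift would work the other way. Silicon would have to pyramidalize and stretch its bond to C1 considerably before O6 could bind. The forecaster concluded that the transition state should be central. The forecaster expected the carbon-silicon bond to be clearly elongated at that point and the silicon-oxygen bond to be largely made.

For the height of the pass, the aryl group on C5 should stabilize negative charge developing at C1. The forecaster argued that the meta cyano group would help by pulling electron density from the ring, and that the barrier would sit a little lower for it than for a plain alkyl ketone. The forecaster assumed that the two methyl groups and the hydride would leave silicon small and reasonably electrophilic. Pentacoordination should then meet no hindrance. The forecaster judged that a shift of this kind across a ketone would be thermally accessible but not facile. The forecaster inferred from all this one figure for the barrier and one length for each of the two bonds to silicon.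

The calculation can now be set beside these items one at a time, beginning with the energies. The level is ωB97M-V/def2-TZVP//B3LYP-D3(BJ)/def2-SVP in the gas phase and the energies are given in electronic energy, unless something else is named; a barrier is counted from the reactant at its lowest located minimum. The calculation assigns the step a reaction energy of -9.1 kcal/mol in electronic energy between the separate, relaxed molecules of the two sides at ωB97M-V/def2-TZVP//B3LYP-D3(BJ)/def2-SVP in the gas phase. For the pass between the two sides, the computed value is a barrier of 30.3 kcal/mol in electronic energy above the reactant at its lowest located minimum at ωB97M-V/def2-TZVP//B3LYP-D3(BJ)/def2-SVP in the gas phase. The blind forecast of 29.0 kcal/mol for the barrier in electronic energy above the reactant at its lowest located minimum at ωB97M-V/def2-TZVP//B3LYP-D3(BJ)/def2-SVP in the gas phase came out 1.3 kcal/mol too low, which counts as a hit.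

The geometry comes next, and the bond to carbon is the natural place to begin. The path opens with Si2-C1 measuring 1.92 Å at the reactant end of the path, and the saddle point has Si2-C1 measuring 2.29 Å at the transition state. The forecast of 2.30 Å for Si2-C1 came out 0.01 Å too long, which counts as a hit. On the oxygen side, the path closes with Si2-O6 measuring 1.70 Å at the product end of the path, and the optimised saddle point has Si2-O6 measuring 1.97 Å at the transition state. The forecast of 1.95 Å for Si2-O6 came out 0.02 Å too short, which counts as a hit.

What remains is the look of the transition state as a whole, and for that the lengths give way to bond orders. The charges are IAO charges and the bond orders are of Wiberg's kind, in the IAO basis, at B3LYP-D3(BJ)/def2-SVP. At the saddle point the two bonds to silicon appear as Si2-C1 with a bond order of 0.38 at the transition state and Si2-O6 with a bond order of 0.41. The two bonds of the carbon and oxygen framework appear as C1-C5 with a bond order of 1.36 and C5-O6 with a bond order of 1.35. Si2-O6 has covered 54% of the way to its product bond order, and Si2-C1 has covered 55% of the way to its product bond order. On average the two forming and breaking bonds stand at 54% of their change in bond order. Si2-C1 and Si2-O6 are about equally far along at the transition state, and the structure carries a synchronicity of 0.99 at the transition state. The path has a single stage. The blind forecast that the transition state would be central holds: the saddle point is central.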